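`Brc1ccc([C@@H:8]2[CH:9]=[CH:3][O:4]2)cc1`

O4-C8, O4-C3, C3-C9 and C9-C8 are the four bonds at stake in `Brc1ccc([C@@H:8]2[CH:9]=[CH:3][O:4]2)cc1>>Brc1ccc(/[CH:8]=[CH:9]\[CH:3]=[O:4])cc1`. The step drawn here, read from left to right, is a four-electron ring opening of a 2H-oxete. The reactant, `Brc1ccc([C@@H:8]2[CH:9]=[CH:3][O:4]2)cc1`, holds a four-membered ring of the atoms O4, C3, C9 and C8, and the bond between O4 and C8 closes that ring. Inside the ring, C3 and C9 are joined by a double bond, and O4 is an ether oxygen bound to C3 and C8, which makes the ring a cyclic enol ether. C8 is the saturated carbon of the ring.

The groups at these atoms are few. C8 carries a para-bromophenyl group and one hydrogen, and it is the one stereocentre of the reactant, drawn with a defined configuration. C9 and C3 each carry one hydrogen beyond their ring bonds, and O4 carries nothing beyond its two ring bonds. The bromine stands on the aryl ring, para to the carbon joined to C8, and the aryl ring itself takes part in none of the listed bond changes.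

Now the changes, read from the two drawings. O4-C8 breaks, and the ring opens to a chain that runs C8, C9, C3, O4. O4-C3 rises to a double bond, which turns O4 into a carbonyl oxygen and C3 into an aldehyde carbon. C9-C8 rises to a double bond. C3-C9 drops to a single bond.

The product, `[O:4]=[CH:3]/[CH:9]=[CH:8]\c1ccc(Br)cc1`, is an unsaturated aldehyde. The aryl group stands on the alkene carbon C8, C9 is the second alkene carbon, and C3 is the aldehyde carbon with O4 as its carbonyl oxygen. The alkene is drawn Z, with the aryl group and the aldehyde carbon on the same side. Double and single bonds now alternate in an unbroken run from the aryl ring to O4. The hydrogens on C8, C9 and C3 stay on their carbons on both sides of the arrow, and the bromine stays on its ring.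

Energies are electronic, at B3LYP-D3(BJ)/def2-SVP in the gas phase, counted from the minimum at the reactant end of the path; how far a bond has come means the share made of its change in Wiberg bond order between the path's two ends. The barrier comes to 23.8 kcal/mol, the reaction energy to -30.9 kcal/mol. The saddle point has O4-C8 at 2.08 Å (bond order 0.43). At the saddle point the breaking bond has come 57% of its way; its class, 209 steps computed alike, has a median of 48%, with eight of ten from 45% to 57%: this step lies at the upper edge of that span. Cut in two at their median reaction energy, -27.6 kcal/mol, these steps part so: the more downhill half has its saddle points at a median of 48%, the other half at 50%: in this class the two halves do not part clearly; this step is of the more downhill half. Three classes, computed alike and ordered by their median reaction energies, each with that median and, behind it, the median of how far the bonds have come at its saddle points: 405 steps of the kind a 1,3-dipolar cycloaddition of a sulfine (a thiocarbonyl oxide) to an alkyne: -57.5 kcal/mol, 30%; this step's own class, 209 steps: -27.6 kcal/mol, 48%; 74 steps of the kind a loss of dinitrogen from a 2,5-disubstituted tetrazole to a nitrile imine: +20.4 kcal/mol, 68%. With the geometries unchanged, a better level, ωB97M-V/def2-TZVP, gives this step a barrier of 29.3 kcal/mol and a reaction energy of -22.5 kcal/mol. At ωB97M-V/def2-TZVP the median reaction energy for this step's class would be about -24 kcal/mol in place of -27.6 kcal/mol. At ωB97M-V/def2-TZVP the median reaction energy for the 1,3-dipolar cycloaddition of a sulfine to an alkyne would be about -50 kcal/mol in place of -57.5 kcal/mol.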